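The drawn reaction is `CC(C)(C(=O)NC[C@@H]1CCCc2cc(S(=O)(=O)c3cccc(F)c3)ccc21)[OH:3].CN(C)c1cc[n+:7]([C:2](C)=O)cc1.CC(C)C(=O)[O-:5]>>CC(C)(C(=O)NC[C@@H]1CCCc2cc(S(=O)(=O)c3cccc(F)c3)ccc21)[O:3][C:2](C)=O.CC(C)C(=O)[OH:5].CN(C)c1cc[n:7]cc1`. The substrate carries its hydroxyl oxygen O3, with H3 on it, on a carbon that also bears two methyl groups and the amide carbonyl. In the positively charged pyridinium ring, N7 is bonded to the acetyl carbon C2, and a dimethylamino group stands on the ring. The isobutyrate has its negative charge on O5. Across the arrow, O3-C2 and H3-O5 form, while C2-N7 and O3-H3 break.

What happens here is an acyl transfer from an acyl pyridinium ion to an alcohol, with a carboxylate taking the proton.

What the drawing leaves open is the height of the barrier, the place of H3 between O3 and O5 in the transition structure, and the length of C2-N7 there. The forecaster was given the structures, the changing bonds, the method and what was asked, and no number. The forecaster reasoned that in the gas phase the reactants would lie as a tightly bound ion pair, and that this electrostatic well would raise the barrier. It thought the cancelling of charge on proton transfer to the carboxylate should strongly assist the step. It judged the acetyl pyridinium a very strong electrophile and the leaving group excellent. It expected the amino group to strengthen the bond from C2 to N7 somewhat. It also expected the tertiary carbinol carbon to hinder the approach to C2. The forecaster concluded with one figure for the barrier.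

For the transition state the forecaster pictured a tetrahedral arrangement at C2. It reasoned that a carboxylate should be much more basic in the gas phase than an alcohol partly bonded to the cationic acyl carbon. It argued that attack by O3 would need substantial deprotonation, so H3 should sit nearer O5. It expected the bond from C2 to N7 to be clearly stretched, with the pyridine departing.

The energies and coordinates rest on a neural network potential named OrbMol v2. The potential mimics ωB97M-V/def2-TZVPD. A small network taught on related steps at the potential's target DFT level corrected each electronic energy. Values are gas-phase electronic energy, counted from the starting minimum; at the reactant end the molecules form a single complex.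

What is the barrier, then? The step has a 15.0 kcal/mol barrier. The blind forecast of 12.0 kcal/mol for the barrier turned out 3.0 kcal/mol too low. The balance of the step is a -6.5 kcal/mol reaction energy, from the first minimum to the last, with the products still together as one complex. The start is one located arrangement of the partners, in one conformer, which need not be the lowest.

Where does H3 stand? GFN2-xTB gave the Wiberg bond orders. In the reactant the calculation shows O3-H3 measuring 0.99 Å in the path's first minimum. The saddle point shows O3-H3 at 1.38 Å in the transition state and H3-O5 at 1.09 Å at the transition state. The guess of 1.10 Å for H3-O5 proved 0.01 Å too long. How much bonding do O3-H3 and H3-O5 carry in that structure? The saddle point has a bond order of 0.24 for O3-H3 and a bond order of 0.59 for H3-O5. For comparison, the product has an H3-O5 separation of 0.98 Å at the end of the path.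

What of O3-C2, the bond that forms at C2? The saddle point has O3-C2 at 1.98 Å at the transition state and a bond order of 0.34 for O3-C2. The product has O3-C2 of length 1.35 Å in the path's last minimum.

That leaves C2-N7, the bond that breaks at C2. How far has it stretched? The reactant has C2-N7 measuring 1.45 Å at the reactant end. The saddle point has a bond order of 0.83 for C2-N7 at the saddle and C2-N7 at 1.52 Å at the transition state. The forecast of 1.85 Å for C2-N7 came out 0.33 Å too long. Zero-point energy is not part of the electronic energies, and a hydrogen moves in this step. A hydrogen bond that is not drawn joins a hydrogen on nitrogen that stays on its atom to O5 at the start and at the end. Not drawn is a hydrogen bond at the saddle point and at the end, from the same hydrogen on nitrogen that stays on its atom to O3. The drawing leaves out a hydrogen bond from the former H3 to N7, present at the end. The path ends with the pyridine off the carbon, and a shallow adduct in between cannot be ruled out at the reference level.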